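`CCC(=O)c1cccc[c:1]1[O:3]/[C:8](C)=[N:2]/C`

Notes on this pair, for later. Both molecules share one reacting core: an aryl ring bound through O3 to C8, with C8 carrying a methyl group and a double bond to N2, and N2 carrying a methyl group of its own. The difference lies on the ring carbon next to C1: `CCC(=O)c1cccc[c:1]1[O:3]/[C:8](C)=[N:2]/C` has a propanoyl group there, and `C/[N:2]=[C:8](\C)[O:3][c:1]1ccccc1-c1ccco1` has a 2-furyl group. The varied group therefore sits next to a reacting atom and not on one. The drawn step moves the aryl ring from O3 to N2: C1-N2 forms, C1-O3 breaks, O3-C8 rises to a double bond and C8-N2 drops to a single bond.

From the structures, the forecaster reasoned that N2 would attack C1 while C1 was still bound to O3. It expected excess negative charge on the ring, and it reasoned that the barrier would depend mainly on how well the group next to C1 could stabilise that charge. The propanoyl group should withdraw charge strongly and its carbonyl oxygen should accept what gathered on the ring. In the forecaster's view the 2-furyl group would be a weak donor and would do little for negative charge at C1. The forecaster concluded that the propanoyl member should have the lower barrier by a clear margin.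

The level is ωB97M-V/def2-TZVP//B3LYP-D3(BJ)/def2-SVP in the gas phase and the energies are given in electronic energy, unless something else is named; a barrier is counted from the reactant at its lowest located minimum. The blind forecast that the propanoyl member would have the lower barrier holds: the barrier in electronic energy above the reactant at its lowest located minimum at ωB97M-V/def2-TZVP//B3LYP-D3(BJ)/def2-SVP in the gas phase for the 2-furyl member, 40.4 kcal/mol, is higher than that for the propanoyl member, 34.4 kcal/mol. The blind forecast of 5.0 kcal/mol for the gap by which the propanoyl member would lie below the other, both barriers taken in electronic energy above the reactant at its lowest located minimum at ωB97M-V/def2-TZVP//B3LYP-D3(BJ)/def2-SVP in the gas phase, came out 1.0 kcal/mol too small, which counts as a hit. Going from the propanoyl member to the 2-furyl member, the barrier in electronic energy above the reactant at its lowest located minimum at ωB97M-V/def2-TZVP//B3LYP-D3(BJ)/def2-SVP in the gas phase of the 2-furyl member lies 6.0 kcal/mol above that of the propanoyl member.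

Now the two saddle points, one beside the other. By bond order is meant the Wiberg bond order in the IAO basis, by charge the IAO charge, at B3LYP-D3(BJ)/def2-SVP. The varied group stands next to C1. C1 is the atom shared by the forming bond and the breaking bond. How do C1-N2 and C1-O3 stand against each other in each member? At the transition state of the propanoyl member, C1-N2 is further along than C1-O3, and C1-N2 is further along than C1-O3 at the transition state of the 2-furyl member. The two members are about the same in the mean share of their change in bond order that the two forming and breaking bonds have made and the charge on N2, all at the transition state.

Next, the charges at the two ends of the breaking bond. At C1, the charge on C1 at the transition state of the 2-furyl member, 0.25 e, is more negative than that at the transition state of the propanoyl member, 0.28 e. At O3, the charge on O3 at the transition state of the 2-furyl member, -0.38 e, is more negative than that at the transition state of the propanoyl member, -0.35 e.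

How evenly do the bonds change? The synchronicity at the transition state of the propanoyl member, 0.68, is smaller than that at the transition state of the 2-furyl member, 0.82. And where on the path does the saddle point sit? The transition state is central in both members.

Where does the step end? The reaction energy in electronic energy between the separate, relaxed molecules of the two sides at ωB97M-V/def2-TZVP//B3LYP-D3(BJ)/def2-SVP in the gas phase for the propanoyl member, -18.9 kcal/mol, and that for the 2-furyl member, -19.0 kcal/mol, are about the same.

Back to the barriers once more: the barrier in electronic energy above the reactant at its lowest located minimum at B3LYP-D3(BJ)/def2-SVP in the gas phase for the 2-furyl member, 39.8 kcal/mol, is higher than that for the propanoyl member, 33.7 kcal/mol.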